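As drawn, the nitrile oxide `N#C[C:1]#[N+:3][O-:7]` carries a cyano group on C1, which is joined to N3, and N3 to the oxide oxygen O7. The alkene `O=[N+]([O-])/[CH:6]=[CH:4]/C(F)(F)F` bears a nitro group on C6 and a trifluoromethyl group on C4, set trans across the double bond. In the product `N#C[C:1]1=[N:3][O:7][C@@H:4](C(F)(F)F)[C@@H:6]1[N+](=O)[O-]` C1-C6 forms and O7-C4 forms, so a five-membered ring closes, in which C6-C4 drops to a single bond and C1-N3 drops to a double bond.

From the structures, the forecaster reasoned that the filled orbital of the nitrile oxide would interact chiefly with the empty orbital of the alkene. It reasoned that the nitro group should ease this path, while the cyano group was expected to blunt the nucleophilic character of the nitrile oxide. For the reaction energy, the forecaster argued that trading a double bond and the weak bonding of the nitrile oxide for two new single bonds should release much energy, and that lost conjugation of the nitro group would trim the gain.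

A convention comes before any number: energies are given in electronic energy at ωB97M-V/def2-TZVP//B3LYP-D3(BJ)/def2-SVP in the gas phase, unless something else is named, and a barrier is counted from the separated molecules. For this saddle point the calculation gives a 13.6 kcal/mol barrier in electronic energy above the separated molecules at ωB97M-V/def2-TZVP//B3LYP-D3(BJ)/def2-SVP in the gas phase. On the height of the barrier, the blind forecast of 11.0 kcal/mol for the barrier in electronic energy above the separated molecules at ωB97M-V/def2-TZVP//B3LYP-D3(BJ)/def2-SVP in the gas phase lies 2.6 kcal/mol under the calculated value. The product side lies at a reaction energy of -47.6 kcal/mol in electronic energy between the separate, relaxed molecules of the two sides at ωB97M-V/def2-TZVP//B3LYP-D3(BJ)/def2-SVP in the gas phase. The blind forecast of -42.0 kcal/mol for the reaction energy in electronic energy between the separate, relaxed molecules of the two sides at ωB97M-V/def2-TZVP//B3LYP-D3(BJ)/def2-SVP in the gas phase lies 5.6 kcal/mol over the calculated value.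

The same saddle point can be quoted in other kinds of energy. Going from electronic energy to electronic energy with zero-point energy at B3LYP-D3(BJ)/def2-SVP in the gas phase moves the barrier, counted from the separated molecules, by 0.1 kcal/mol, which counts as about the same. The enthalpy of activation is the difference in enthalpy between the saddle point and the starting molecules, thermal terms included. Here going from electronic energy to enthalpy at B3LYP-D3(BJ)/def2-SVP in the gas phase moves the barrier, counted from the separated molecules, by 0.4 kcal/mol, which counts as about the same. The free energy is another matter: going from electronic energy to free energy (harmonic, 1 atm) at B3LYP-D3(BJ)/def2-SVP in the gas phase raises the barrier, counted from the separated molecules, by 11.5 kcal/mol. With the low modes treated separately and the standard state changed, one finds a 24.0 kcal/mol barrier in free energy (low modes after Grimme, 1 M) above the separated molecules at ωB97M-V/def2-TZVP//B3LYP-D3(BJ)/def2-SVP in the gas phase.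

Next, the level of theory: with the saddle point and the minima on both sides kept as optimised at B3LYP-D3(BJ)/def2-SVP, the barrier in electronic energy above the separated molecules in the gas phase comes to 10.4 kcal/mol at B3LYP-D3(BJ)/def2-SVP, 14.6 kcal/mol at M06-2X/6-311+G(d,p), 16.9 kcal/mol at M06-2X/def2-TZVP, 13.0 kcal/mol at PBE0-D3(BJ)/def2-TZVP and 13.6 kcal/mol at ωB97M-V/def2-TZVP. Against the level of the geometry, in electronic energy in the gas phase, the change from B3LYP-D3(BJ)/def2-SVP to M06-2X/def2-TZVP//B3LYP-D3(BJ)/def2-SVP raises the barrier, counted from the separated molecules, by 6.6 kcal/mol. Finally the medium: going from the gas phase to the SMD (solvation model based on density) continuum model of acetonitrile at B3LYP-D3(BJ)/def2-SVP, in electronic energy, moves the barrier, counted from the separated molecules, by 0.9 kcal/mol, which counts as about the same, whereas going from the gas phase to the SMD (solvation model based on density) continuum model of toluene at B3LYP-D3(BJ)/def2-SVP, in electronic energy, raises the barrier, counted from the separated molecules, by 1.6 kcal/mol.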